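Student: When somebody quotes the barrier of this cycloaddition, which number is meant?

Tutor: Look at the two molecules before any number. The dipole `FC(F)(F)[C:2]#[N+:6][O-:9]` carries a trifluoromethyl group on C2, and its chain runs from C2 through N6 to O9. The partner `C[C:5]1=[CH:7]CCC1=O` is a five-membered ring. Its C5 bears a methyl group and sits next to the carbonyl carbon, while C7 bears a hydrogen. In the product `C[C@@:5]12C(=O)CC[C@@H:7]1[O:9][N:6]=[C:2]2C(F)(F)F` the bonds C2-C5 and O9-C7 are new bonds, and a second five-membered ring is fused onto the carbocycle.

From the structures the forecaster reasoned that both partners are electron poor, so that the pairing would gain nothing special from polarity. It reasoned that the dipole's own reactivity would have to carry the step. The forecaster thought that C5 becoming a quaternary centre would add to the cost, and that giving up conjugation with the carbonyl would add a further share. For the reaction energy the forecaster argued that two sigma bonds would replace two pi bonds and that the dipole should be a high-energy species. It expected the fusion of the two rings to take some of that release back.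

Now a convention is needed: energies are given in electronic energy at ωB97M-V/def2-TZVP//B3LYP-D3(BJ)/def2-SVP in the gas phase, unless something else is named, and a barrier is counted from the separated molecules. For the saddle point, where the reacting atoms form a ring of five, the calculation finds a barrier in electronic energy above the separated molecules at ωB97M-V/def2-TZVP//B3LYP-D3(BJ)/def2-SVP in the gas phase that comes to 12.8 kcal/mol. On that height, the blind forecast of 13.0 kcal/mol for the barrier in electronic energy above the separated molecules at ωB97M-V/def2-TZVP//B3LYP-D3(BJ)/def2-SVP in the gas phase was 0.2 kcal/mol too high, which counts as a hit. The product side lies at a -50.0 kcal/mol reaction energy in electronic energy between the separate, relaxed molecules of the two sides at ωB97M-V/def2-TZVP//B3LYP-D3(BJ)/def2-SVP in the gas phase. The blind forecast of -42.0 kcal/mol for the reaction energy in electronic energy between the separate, relaxed molecules of the two sides at ωB97M-V/def2-TZVP//B3LYP-D3(BJ)/def2-SVP in the gas phase was 8.0 kcal/mol too high.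

The same saddle point can be quoted in other kinds of energy. As a start, going from electronic energy to electronic energy with zero-point energy at B3LYP-D3(BJ)/def2-SVP in the gas phase moves the barrier, counted from the separated molecules, by 0.8 kcal/mol, which counts as about the same. Next, going from electronic energy to enthalpy at B3LYP-D3(BJ)/def2-SVP in the gas phase moves the barrier, counted from the separated molecules, by 0.2 kcal/mol, which counts as about the same. With free energy the quoted number is a different one: going from electronic energy to free energy (harmonic, 1 atm) at B3LYP-D3(BJ)/def2-SVP in the gas phase raises the barrier, counted from the separated molecules, by 15.2 kcal/mol. That leaves a barrier in free energy (harmonic, 1 atm) above the separated molecules at ωB97M-V/def2-TZVP//B3LYP-D3(BJ)/def2-SVP in the gas phase that comes to 28.0 kcal/mol.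

The treatment of low modes after Grimme gives each vibration an entropy between that of a harmonic oscillator and that of a free rotor, closer to the rotor the softer the vibration, while zero-point energy and enthalpy stay harmonic. Applied to this step, it yields a barrier in free energy (low modes after Grimme, 1 atm) above the separated molecules at ωB97M-V/def2-TZVP//B3LYP-D3(BJ)/def2-SVP in the gas phase that comes to 27.8 kcal/mol. Changing the standard state as well leads to a barrier in free energy (low modes after Grimme, 1 M) above the separated molecules at ωB97M-V/def2-TZVP//B3LYP-D3(BJ)/def2-SVP in the gas phase that comes to 25.9 kcal/mol.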